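Start with what is drawn. The diene `CO/[CH:6]=[CH:5]/[CH:3]=[CH:8]/C` is a chain of four carbons, C6, C5, C3 and C8, with a methoxy group on C6 at one end and a methyl group on C8 at the other. The partner `C[CH:1]=[O:7]` is acetaldehyde, with a methyl group on C1 and a double bond from C1 to O7. The two ends of the chain carry different groups, and the two ends of the carbon-oxygen double bond are different atoms, so there are two ways to join them.

One way joins C8 to C1 and C6 to O7, as in `CO/[CH:6]=[CH:5]/[CH:3]=[CH:8]/C.C[CH:1]=[O:7]>>CO[C@@H:6]1[CH:5]=[CH:3][C@H:8](C)[C@H:1](C)[O:7]1`. The other joins C6 to C1 and C8 to O7, as in `CO/[CH:6]=[CH:5]/[CH:3]=[CH:8]/C.C[CH:1]=[O:7]>>CO[C@H:6]1[CH:5]=[CH:3][C@@H:8](C)[O:7][C@H:1]1C`. Either way two bonds form, and the reacting atoms form a ring of six atoms at the transition state. Each way comes in an endo and an exo form. Path 1, leading to `CO[C@@H]1C=C[C@H](C)[C@H](C)O1`, is the endo form of the first way, and path 2, leading to `CO[C@@H]1C=C[C@H](C)[C@@H](C)O1`, is its exo form. Path 3, leading to `CO[C@H]1C=C[C@@H](C)O[C@H]1C`, is the endo form of the second way, and path 4, leading to `CO[C@@H]1C=C[C@H](C)O[C@H]1C`, is its exo form.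

The forecaster reasoned that the methoxy group on C6 would push electron density along the chain and make C8 the most nucleophilic carbon. It reasoned that C6 would then be the natural partner for O7 and that C1 would be the electrophilic end of its double bond. The best orbital match should then be C8 to C1 and O7 to C6. The forecaster argued that paths 3 and 4 would fight this polarization and sit clearly above paths 1 and 2. The forecaster thought that in each pair the endo path would gain a small stabilizing contact from the methyl group on C1 and come in below the exo path. The forecaster expected that the barriers would rise from path 1 through path 2 and path 3 to path 4.

As for the energies, barriers are counted from the separated molecules; unless something else is named they are given in electronic energy, in the gas phase, at ωB97M-V/def2-TZVP//B3LYP-D3(BJ)/def2-SVP. The blind forecast that the barriers would rise in the order path 1, path 2, path 3 and path 4 holds: in rising order of the barrier in electronic energy above the separated molecules at ωB97M-V/def2-TZVP//B3LYP-D3(BJ)/def2-SVP in the gas phase: path 1, 20.2 kcal/mol; path 2, 23.2 kcal/mol; path 3, 26.7 kcal/mol; path 4, 28.3 kcal/mol.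

Each path can now be followed to its transition state. The charges are IAO charges and the bond orders are of Wiberg's kind, in the IAO basis, at B3LYP-D3(BJ)/def2-SVP. On average the two forming bonds stand at 40% of their change in bond order at the transition state of path 1, and the transition state of path 1 is early. At the transition state of path 1, C8-C1 is further along than C6-O7. The same structure has a synchronicity of 0.73 at the transition state of path 1. Path 2 makes the same two bonds. On average the two forming bonds stand at 40% of their change in bond order at the transition state of path 2, and the transition state of path 2 is central. Its structure has a synchronicity of 0.78 at the transition state of path 2.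

Then comes the other way of joining, with C6-C1 and C8-O7 as the new bonds. On average the two forming bonds stand at 44% of their change in bond order at the transition state of path 3, and the transition state of path 3 is central. Path 3 also shows a synchronicity of 0.90 at the transition state of path 3. On average the two forming bonds stand at 44% of their change in bond order at the transition state of path 4, and the transition state of path 4 is central. Path 4 also shows a synchronicity of 0.94 at the transition state of path 4.

Now the two paths that join C8 to C1. The barrier in electronic energy above the separated molecules at ωB97M-V/def2-TZVP//B3LYP-D3(BJ)/def2-SVP in the gas phase of path 2 lies 3.0 kcal/mol above that of path 1. For this pair, path 1 is favoured over path 2, of the paths computed. Across the fork, the barrier in electronic energy above the separated molecules at ωB97M-V/def2-TZVP//B3LYP-D3(BJ)/def2-SVP in the gas phase of path 3 lies 6.5 kcal/mol above that of path 1. For the exo form of that other way, the barrier in electronic energy above the separated molecules at ωB97M-V/def2-TZVP//B3LYP-D3(BJ)/def2-SVP in the gas phase of path 4 lies 8.1 kcal/mol above that of path 1.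

What differs between the transition states besides the bonds themselves? Take O7, the atom that gets a new bond on every path. The calculation has O7 with a charge of -0.51 e at the transition state of path 1 and O7 with a charge of -0.49 e at the transition state of path 2. Next stand O7 with a charge of -0.46 e at the transition state of path 3 and O7 with a charge of -0.45 e at the transition state of path 4. Does the charge on O7 at the transition state go along with the barrier?

Among the four paths, in every pair that differs in both, the lower barrier in electronic energy above the separated molecules at ωB97M-V/def2-TZVP//B3LYP-D3(BJ)/def2-SVP in the gas phase goes with the more negative charge on O7 at the transition state; in two further pairs the barrier differs though that charge does not.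

Now the reaction energies. In rising order of the reaction energy in electronic energy between the separate, relaxed molecules of the two sides at ωB97M-V/def2-TZVP//B3LYP-D3(BJ)/def2-SVP in the gas phase: path 2, -29.5 kcal/mol; path 1, -27.0 kcal/mol; path 4, -22.3 kcal/mol, and path 3, -22.2 kcal/mol, about the same. Does the reaction energy go along with the barrier?

Among the four paths, in four of the five pairs that differ in both, the lower barrier in electronic energy above the separated molecules at ωB97M-V/def2-TZVP//B3LYP-D3(BJ)/def2-SVP in the gas phase goes with the lower reaction energy between the separate, relaxed molecules of the two sides, in the other one with the higher; in one further pair the barrier differs though the reaction energy does not.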